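Notes to self on `N[C:5](=[O:4])[C@H:6]1CO1>>N[C@H:5]1[O:4][C@:6]12CO2`. Start with what the drawing shows. In the reactant `N[C:5](=[O:4])[C@H:6]1CO1` the carbonyl carbon C5 carries an amino group and the oxygen O4, and it is bonded directly to C6. C6 is one of the two carbons of a three-membered ring that also holds an oxygen, and it carries the hydrogen H6. The reacting atoms are thus neighbours along one short chain: O4, C5, C6, with H6 hanging on C6.

In the product `N[C@H:5]1[O:4][C@:6]12CO2` H6 has moved over to the neighbouring carbon. C6-H6 breaks and C5-H6 forms. O4 reaches across to the carbon that gave up its hydrogen, and O4-C6 forms. C5-O4 drops to a single bond. As drawn, the product has a second three-membered ring made of C5, O4 and C6, and it shares the atom C6 with the ring that was already there, so C6 becomes a spiro centre. The amino group stays on C5 throughout and the original ring is untouched.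

At the saddle point the reacting atoms form a ring of four atoms: C5, O4, C6 and H6.

Open questions. How high is the barrier for such a shift of hydrogen combined with a ring closure? What does the product cost against the reactant? And how does each number differ when other levels are evaluated as single points on the same optimised structures?

Convention before any energy: the level is B3LYP-D3(BJ)/def2-SVP in the gas phase and the energies are given in electronic energy, unless something else is named; a barrier is counted from the minimum at the reactant end of the path.

At the level that produced the geometries, the climb comes out as a 96.1 kcal/mol barrier in electronic energy above the minimum at the reactant end of the path at B3LYP-D3(BJ)/def2-SVP in the gas phase. The product end comes with a reaction energy of 40.4 kcal/mol in electronic energy between the minima at the two ends of the path at B3LYP-D3(BJ)/def2-SVP in the gas phase.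

Next the level with the same name minus the dispersion term. Here I get a 95.8 kcal/mol barrier in electronic energy above the minimum at the reactant end of the path at B3LYP/def2-SVP//B3LYP-D3(BJ)/def2-SVP in the gas phase. For the shift, going from B3LYP-D3(BJ)/def2-SVP to B3LYP/def2-SVP//B3LYP-D3(BJ)/def2-SVP, in electronic energy in the gas phase, moves the barrier, counted from the minimum at the reactant end of the path, by 0.3 kcal/mol, which counts as about the same. The two ends of the path are separated by a reaction energy of 39.9 kcal/mol in electronic energy between the minima at the two ends of the path at B3LYP/def2-SVP//B3LYP-D3(BJ)/def2-SVP in the gas phase.

Then the two levels with the triple-zeta basis. One of them yields a 97.1 kcal/mol barrier in electronic energy above the minimum at the reactant end of the path at M06-2X/def2-TZVP//B3LYP-D3(BJ)/def2-SVP in the gas phase, and beside it stands a reaction energy of 37.2 kcal/mol in electronic energy between the minima at the two ends of the path at M06-2X/def2-TZVP//B3LYP-D3(BJ)/def2-SVP in the gas phase.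

For the other one the single points yield a 94.2 kcal/mol barrier in electronic energy above the minimum at the reactant end of the path at ωB97M-V/def2-TZVP//B3LYP-D3(BJ)/def2-SVP in the gas phase. Its companion number is a reaction energy of 37.7 kcal/mol in electronic energy between the minima at the two ends of the path at ωB97M-V/def2-TZVP//B3LYP-D3(BJ)/def2-SVP in the gas phase. As for the shift against the geometry's own level, going from B3LYP-D3(BJ)/def2-SVP to ωB97M-V/def2-TZVP//B3LYP-D3(BJ)/def2-SVP, in electronic energy in the gas phase, lowers the barrier, counted from the minimum at the reactant end of the path, by 1.9 kcal/mol.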